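Which groups stand at the reacting atoms of `CC(=O)O/[CH:1]=[CH:5]/COC/[CH:4]=[CH:3]/[CH:2]=[CH2:8]>>CC(=O)O[C@H:1]1[CH2:8][CH:2]=[CH:3][C@@H:4]2COC[C@@H:5]21`? C1 bears an acetoxy group, bound through its single-bonded oxygen. C5 bears a methylene group, and this methylene reaches through an ether oxygen and another methylene to C4. C8 is a methylene end, with two hydrogens on it.

As drawn, from left to right, this step is an intramolecular Diels-Alder reaction.

What is the molecule on the left? It is one open chain with three carbon-carbon double bonds. Two of them are conjugated, one between C4 and C3 and the other between C2 and C8. The third lies between C1 and C5, at the acetoxy end of the chain, and the ether link separates it from the conjugated pair.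

Which bonds are new on the right, and which are gone? Two bonds form: C8-C1 and C4-C5. No link between two atoms is gone. C1-C5 drops to a single bond, and so do C8-C2 and C3-C4, while C2-C3 rises to a double bond.

What is the molecule on the right? It holds two fused rings. The six-membered ring runs through C1, C8, C2, C3, C4 and C5 and is all carbon. The five-membered ring holds the ether oxygen and shares the C4-C5 bond with it.

Geometries, harmonic frequencies and energies are all computed at B3LYP-D3(BJ)/def2-SVP in the gas phase; throughout this class one molecule becomes another; both reaction energies are taken between the reactant and the product, each at its lowest located minimum, the reactant side's energy being taken off the product side's.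

This step's reaction energy: -37.9 kcal/mol in electronic energy, -33.8 kcal/mol with zero-point energy; the correction is +4.1 kcal/mol.

Every vibration keeps some energy even at absolute zero, its zero-point energy; the number of molecules stays the same, so no free motion is traded for vibration: the correction comes from vibrations that have grown stiffer or softer.

Across all classes, over 14,077 computed steps in which one molecule becomes another (none larger than 26 non-hydrogen atoms), 0.0 kcal/mol is the median correction, and from -0.9 kcal/mol to +1.8 kcal/mol lie four in five; where no class is known, nothing is added to the electronic reaction energy; keep a margin of 1.8 kcal/mol.

Counting this class alone, 360 steps give a median correction of +4.1 kcal/mol, four in five between +3.6 kcal/mol and +4.6 kcal/mol; this step's own correction lies inside that range.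

The finer rule puts the reaction energy with zero-point energy of a further step of the class at its electronic reaction energy plus 4.1 kcal/mol, margin 0.5 kcal/mol, as far as that range reaches from the median; what the margin covers is the correction's spread, not the error of a reaction energy.

Here the rule by the count of molecules leaves -37.9 kcal/mol as it stands, and the calculation gives -33.8 kcal/mol: a gap of 4.1 kcal/mol, outside that rule's margin of 1.8 kcal/mol.

The class's rule on this step: -37.9 kcal/mol plus 4.1 kcal/mol gives -33.8 kcal/mol, which is the computed value to the tenth; on this step the class's rule is the closer of the two.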